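The starting molecule `CO[C@@:10]12[CH:2]=[CH:4][C@@H:11]([C:7](=O)[O:5]1)[C:3](OC)=[C:9]2C` carries a methoxy group on C10, a reacting carbon with no hydrogen, which is also bonded to O5, C2 and C9. The other reacting ring carbon, C11, bears one hydrogen and is bonded to C7, C4 and C3. Next to C10 stands C9 with a methyl group, and C9 is double-bonded to C3, which bears the second methoxy group. C2 and C4 each carry one hydrogen and are joined by a double bond. C7 is a carbonyl carbon bonded to O5. Three links run between C10 and C11: one through C2 and C4, one through C9 and C3, and one through O5 and C7. In the reaction, C11-C7 breaks and C10-O5 breaks, and no new single bond between two atoms is drawn. C7 and O5 leave with the carbonyl oxygen as carbon dioxide, `O=C=O`. What stays behind is `CO[c:10]1[cH:2][cH:4][cH:11][c:3](OC)[c:9]1C`, with a new benzene ring, in which C10 bears its methoxy group and C11 bears its hydrogen as the one substituent.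

For this reaction's class there is a card (a summary in numbers, counted over reactions of one class), made from 47 reactions that we computed ourselves; as drawn, each is a retro-Diels-Alder loss of carbon dioxide from the bicyclic adduct of a 2-pyrone and an alkyne; all of them start from the adduct of 2-pyrone, or a 2-pyrone with one group at position 3, 4, 5 or 6, and a disubstituted alkyne; they have 11 to 15 non-hydrogen atoms in all. The level is ωB97M-V/def2-TZVP//B3LYP-D3(BJ)/def2-SVP in the gas phase, the energies are electronic, and a barrier counts from the minimum at the reactant end of the path. 19.2 kcal/mol is the card's median barrier, and 16.9 kcal/mol to 21.3 kcal/mol holds eight of ten of its barriers. Tried on its own members, each left out in turn, the median of the others misses the calculated barrier by 1.9 kcal/mol on the mean; 68% of these estimates lie within two kcal/mol. This reaction's own estimate, made without it, is 19.3 kcal/mol. 7.3 kcal/mol is the barrier from this reaction's own calculation. Held against the range that eight in ten of the card's barriers fill, this barrier lies under its lower end. 12.0 kcal/mol too high: so the estimate came out, a miss larger than the card's mean error of 1.9 kcal/mol. At the saddle point, in eight of ten of the card's reactions C11-C7 measures between 1.67 Å and 1.81 Å; the card's estimate is 1.74 Å, the calculated length 1.62 Å; in eight of ten of the card's reactions C10-O5 measures between 1.88 Å and 1.96 Å; the card's estimate is 1.93 Å, the calculated length 1.85 Å.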